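Let us stand where the forecaster stood. It could see the structures, the bonds that change and the question asked, and no number of the calculation. On the board we have `c12c(n(nc2-c2ccc3c(nc(o3)N)c2)C(C)C)nc(n[c:4]1[Cl:7])N.c1[n-:8]ccc1>>c1c2c(cc(-c3c4[c:4](-[n:8]5cccc5)nc(nc4n(C(C)C)n3)N)c1)nc(N)o2.[Cl-:7]`. As drawn, the step is an attack of an anion on an aromatic carbon that carries a halogen. In the drawing, Cl7 sits on C4, and N8 bears the formal negative charge of the pyrrolide. In the product N8 sits on C4 and chloride stands apart. So C4-N8 forms and C4-Cl7 breaks. The substrate bears an amino group on the ring that holds C4, and an isopropyl group on a nitrogen of the fused ring.

What should such a step cost, and how long should the two bonds be at the saddle point? The forecaster reasoned that the charge of the pyrrolide was shared over its ring and that it would be a soft nucleophile. It thought the amino group would donate electrons into the ring and make C4 a poorer electrophile. The forecaster argued that the fused pyrazole would also be fairly electron rich. The forecaster reasoned that chloride would be a more stable anion than pyrrolide, that the step should run downhill, and that this should ease the barrier. The forecaster judged these arguments against one another to reach a figure for the barrier. The forecaster pictured a single transition state with partial bonds from C4 to N8 and Cl7. The forecaster expected C4-Cl7 to be stretched there. It reasoned that a step so downhill should keep C4-N8 long there, with an early transition state.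

We turn to the height of the step. Numbers mean gas-phase free energy (298 K, 1 atm, low modes after Grimme), measured from the complex of both partners. The origin of the geometries and energies is the neural network potential OrbMol v2. For this step we find a barrier of 5.8 kcal/mol. The blind forecast of 13.0 kcal/mol for the barrier turned out 7.2 kcal/mol too high. Next comes a reaction energy that comes to -35.7 kcal/mol from start to end of the path, with the products still together as one complex. A single arrangement and conformer of the partners was followed, and a lower one may exist.

Now the two bonds. Bond orders (Wiberg) and charges are from GFN2-xTB. On the side of chlorine we have C4-Cl7 with a bond order of 0.93 at the saddle and C4-Cl7 measuring 1.73 Å at the start of the path. The optimised saddle point has a C4-Cl7 separation of 1.76 Å in the transition state. The guess of 1.98 Å for C4-Cl7 turned out 0.22 Å too long. On the side of the pyrrolide we have C4-N8 with a bond order of 0.29 and C4-N8 measuring 1.40 Å at the path's product end. The same saddle point has C4-N8 of length 2.19 Å in the transition state. The guess of 1.98 Å for C4-N8 proved 0.21 Å too short. The potential imitates ωB97M-V in def2-TZVPD. To match DFT on steps of this kind, the energy of the saddle point was lowered by three tenths of a kcal/mol.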